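The bonds to be made and broken, by atom label, come from this drawing: `CO[C:6]1=[C:1](Cl)[C:9](=[O:4])[C:7](=[O:8])[O:5]1>>CO[C:6]([C:1](Cl)=[C:9]=[O:4])=[O:5].[C-:7]#[O+:8]`.

The step drawn here, read from left to right, is a loss of carbon monoxide from a furan-2,3-dione to an alpha-oxoketene.

Two bonds break: O5-C7 and C7-C9. No bond forms between atoms that are unbonded in the reactant, and every other change is a change of order between atoms already joined. Both broken bonds sit on C7, so C7 leaves the ring with O8 still attached.

The reactant has one five-membered ring of four carbons and one oxygen, running O5, C6, C1, C9, C7 and back to O5. C6 bears the methoxy group and is double-bonded to C1. C1 bears the chlorine. C9 bears O4 as a ketone oxygen and C7 bears O8 as a carbonyl oxygen. C7 and C9 are directly bonded, so the two carbonyl groups are adjacent in the ring. O5 is the ring oxygen, single-bonded to both C6 and C7. None of the ring atoms carries a hydrogen: the three hydrogens of the molecule are all on the methoxy carbon.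

With O5-C7 broken, O5 stays attached to C6 alone, and O5-C6 rises to a double bond. C1-C6 drops to a single bond. C9-C1 rises to a double bond. C7-O8 rises to a triple bond.

New in the products: the ring is gone, leaving an open chain with an ester group at C6 and a ketene unit running C1, C9, O4, with the chlorine on C1, and a separate molecule of carbon monoxide made of C7 and O8.

B3LYP-D3(BJ)/def2-SVP for energies, geometries and harmonic frequencies alike, an ideal gas at 298.15 K and 1 atm; in this class one molecule passes through the saddle point, and barriers count from the reactant at its lowest located minimum. The Gibbs free energy of activation is the electronic barrier plus the changes in zero-point energy and thermal enthalpy, plus the entropy term, which is minus the temperature times the change in entropy. In electronic energy 20.2 kcal/mol, in free energy 16.9 kcal/mol: this reaction's correction comes to -3.3 kcal/mol. One molecule keeps its translation and nearly all its rotation: the entropy term alone comes to -1.5 kcal/mol. Four in five of 313 counted reactions of the class show a correction from -4.5 kcal/mol to -3.2 kcal/mol, median -4.0 kcal/mol; here it lies inside that range. A margin of 0.8 kcal/mol around the electronic barrier less 4.0 kcal/mol took in at least four in five of these reactions: keep it for a further reaction. What the median correction gives here, 16.2 kcal/mol, misses the computed 16.9 kcal/mol by 0.7 kcal/mol: inside the margin.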